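The forecaster could see the drawn structures, the list of bonds that change, and the level and medium asked for. It could not see any energy, any length or any bond order from the calculation. The reactant is `C/[C-:7]=[NH+:4]/[CH:8](O)[CH:9](C)C`. The carbon C7 carries a formal negative charge and is doubly bonded to N4, which carries the formal positive charge. N4 is also bonded to C8, and C8 bears a hydroxyl group and the carbon C9. C9 holds two methyl groups and the hydrogen H9.

What has to happen can be read off the products, `[H]/[N:4]=[CH:7]\C` and `C[C:9](C)=[CH:8]O`. C7-H9 forms. C9-H9 breaks, and C8-N4 breaks. The molecule falls into an imine and an enol, both without formal charges.

How high should the barrier be? The forecaster reasoned that a charge-separated reactant going to two neutral molecules would release energy. It reasoned that the carbanion at C7 would be a strong base, and that the hydrogen H9 would be made easier to remove by the relief of charge while C8-N4 lengthens. The forecaster thought that the hydroxyl group and the two methyl groups would stabilise the new double bond. Against this, the forecaster argued that the cycle of H9, C9, C8, N4 and C7 would be tighter than the ideal arrangement for such a hydrogen transfer, so that the barrier should not be trivial. A middling barrier was what it expected.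

What should the saddle point look like? The forecaster expected C8-N4 to be stretched clearly beyond a single bond. It expected C9-H9 to be lengthened by a smaller amount. Its guess on the position of the transition state between the two ends of the path was central.

Now the geometry. At the start of the path the optimised structure has C9-H9 measuring 1.10 Å at the reactant end of the path and C8-N4 measuring 1.48 Å. At the saddle point the hydrogen sits between its two carbons, with C9-H9 measuring 1.34 Å at the transition state and C7-H9 measuring 1.49 Å. On the bond that lets the hydrogen go, the forecast of 1.32 Å for C9-H9 came out 0.02 Å too short, which counts as a hit.

The other breaking bond joins the two fragments. The computed structure shows C8-N4 measuring 2.02 Å. The forecast of 2.05 Å for C8-N4 came out 0.03 Å too long, which counts as a hit.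

How far have the bonds come? A word on the measure is needed: bond orders are Wiberg bond orders in the IAO basis and charges are IAO charges, at B3LYP-D3(BJ)/def2-SVP. By this measure C7-H9 has made 44% of its change in bond order at the transition state, and C9-H9 has made 47% of its change in bond order. For the bond to nitrogen, C8-N4 has made 58% of its change in bond order. The bond between C9 and C8 also takes part, and the saddle point has C9-C8 with a bond order of 1.24. For the hydrogen's two bonds, along the path C9-H9 and C7-H9 change together, and the path runs in one stage. Over the set, the three forming and breaking bonds have made 49% of their change in bond order on average at the transition state. As to where the saddle point lies, the blind forecast that the transition state would be central holds: this is a central transition state.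

Do the charges move along with this? The calculation has C7 with a charge of -0.17 e at the reactant end of the path and C7 with a charge of -0.03 e at the transition state. Nitrogen appears as N4 with a charge of -0.20 e at the reactant end of the path and N4 with a charge of -0.32 e at the transition state.

What remains is the energy. The convention comes in here: the level is ωB97M-V/def2-TZVP//B3LYP-D3(BJ)/def2-SVP in the gas phase and the energies are given in electronic energy, unless something else is named; a barrier is counted from the minimum at the reactant end of the path. Between its two ends the path has a reaction energy in electronic energy between the minima at the two ends of the path at ωB97M-V/def2-TZVP//B3LYP-D3(BJ)/def2-SVP in the gas phase that comes to -13.0 kcal/mol. The height of the saddle point was evaluated with three functionals on the same structures. Two of them yield a barrier of 32.7 kcal/mol in electronic energy above the minimum at the reactant end of the path at B3LYP-D3(BJ)/def2-SVP in the gas phase and a barrier of 39.2 kcal/mol in electronic energy above the minimum at the reactant end of the path at M06-2X/def2-TZVP//B3LYP-D3(BJ)/def2-SVP in the gas phase. The third yields a barrier of 39.4 kcal/mol in electronic energy above the minimum at the reactant end of the path at ωB97M-V/def2-TZVP//B3LYP-D3(BJ)/def2-SVP in the gas phase. On this height, the blind forecast of 22.0 kcal/mol for the barrier in electronic energy above the minimum at the reactant end of the path at ωB97M-V/def2-TZVP//B3LYP-D3(BJ)/def2-SVP in the gas phase came out 17.4 kcal/mol too low.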